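Two bonds have to break in `C[C:1]1=[C:9](c2cccc(F)c2)[N:6](C)[C:8](=[O:7])[C:4]1=O>>C[C:1](/[C:9](c1cccc(F)c1)=[N:6]/C)=[C:4]=O.[C-:8]#[O+:7]`: N6-C8 and C8-C4. As drawn, from left to right, this step is a loss of carbon monoxide from a pyrrole-2,3-dione to an imidoylketene.

The reactant `C[C:1]1=[C:9](c2cccc(F)c2)[N:6](C)[C:8](=[O:7])[C:4]1=O` is a five-membered ring of one nitrogen and four carbons, and two neighbouring ring carbons each bear a carbonyl oxygen. In ring order, C1 carries a methyl group and is double-bonded to C9; C9 carries a meta-fluorophenyl group and is joined to N6; N6 carries a methyl group and is joined to C8; C8 holds O7 as its carbonyl oxygen and is joined to C4; C4 holds the second carbonyl oxygen and closes the ring at C1.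

The product side has two molecules. One is the open chain `C/[N:6]=[C:9](/[C:1](C)=[C:4]=O)c1cccc(F)c1`, in which C1, C4 and the oxygen on C4 make up the ketene, while C9 and N6 make up the imine. The other is carbon monoxide, `[C-:8]#[O+:7]`, which consists of C8 and O7 alone, with a formal negative charge on C8 and a formal positive charge on O7.

No pair of atoms that is unbonded in the reactant is bonded on the product side. N6-C9 rises to a double bond, C4-C1 rises to a double bond, and C1-C9 drops to a single bond. C8-O7, a double bond in the reactant, is drawn as a triple bond in carbon monoxide. N6 ends with two neighbours, C9 and its methyl carbon, and C4 ends with two, C1 and its oxygen.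

All energies are electronic energies in the gas phase; a reaction energy is the difference between the separate, relaxed molecules of the two sides; both levels are run on one set of geometries, from B3LYP-D3(BJ)/def2-SVP. From B3LYP-D3(BJ)/def2-SVP to B3LYP-D3(BJ)/def2-TZVP this step's reaction energy goes from 42.6 kcal/mol to 33.3 kcal/mol, a shift of -9.3 kcal/mol. Within the class, over 226 counted steps, the shift has a median of -9.1 kcal/mol, eight of ten from -9.6 kcal/mol to -8.5 kcal/mol; this step, one of those counted, lies inside that span. Given a further step of the class, the estimate of the reaction energy at B3LYP-D3(BJ)/def2-TZVP is the value at B3LYP-D3(BJ)/def2-SVP less 9.1 kcal/mol, usually to within 0.6 kcal/mol, as far as that span reaches from the median; it is the shift's spread that the margin measures: how near either level comes to the true value is another matter. For this step the rule yields 42.6 kcal/mol less 9.1 kcal/mol, that is 33.5 kcal/mol, against 33.3 kcal/mol at B3LYP-D3(BJ)/def2-TZVP, a gap of 0.2 kcal/mol, inside the margin.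

How often such an estimate holds was counted on some computed cases of the class; for further cases it may hold less often.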